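In `CC(=O)N(C)[C:5](=[CH2:9])[CH2:7][S@@:8](C)=[O:2]>>CC(=O)N(C)[C:5]([CH2:9][O:2][S:8]C)=[CH2:7]`, C9-O2 has to be made and C7-S8 has to be broken: what does that ask of the labelled atoms, and what does each of them bear at the end?

As drawn, from left to right, this step is a [2,3]-sigmatropic rearrangement of an allylic sulfoxide or selenoxide (the Mislow-Evans type).

The reactant `[CH2:9]=[C:5]([CH2:7][S@@:8](C)=[O:2])N(C)C(C)=O` is an open chain with no ring in it. Its branching point is C5, a carbon of the double bond, with three partners: the terminal methylene C9 through that double bond, the methylene C7 through a single bond, and a nitrogen. That nitrogen bears a methyl group and an acetyl group, and all its bonds stay as drawn. C7 links C5 to the sulfur S8. Besides C7, S8 bears a methyl group and the oxygen O2, drawn with a double bond, and S8 is drawn as a stereocentre.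

C9-O2 forms, a new bond between the oxygen and the methylene end of the double bond. C7-S8 breaks. S8-O2 drops to a single bond, but sulfur and oxygen remain bonded. C9-C5 drops to a single bond, and C5-C7 rises to a double bond. The hydrogens on C7 and C9 and the methyl group on S8 remain in place. At the saddle point, the reacting atoms C5, C7, S8, O2 and C9 form a ring of five atoms.

In the product `[CH2:7]=[C:5]([CH2:9][O:2][S:8]C)N(C)C(C)=O`, C7 is the terminal methylene of the new double bond, C9 bears O2, and S8 bears O2 and its methyl group, with no stereo mark as drawn.

B3LYP-D3(BJ)/def2-SVP, gas phase, for energies, geometries and harmonic frequencies alike; in this class one molecule passes through the saddle point, and both barriers count from the reactant at its lowest located minimum.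

Zero-point energy is what a molecule's vibrations keep at absolute zero; a barrier takes in its change from starting point to saddle point.

14.9 kcal/mol in electronic energy, 13.8 kcal/mol with zero-point energy: a correction of -1.1 kcal/mol.

In the 114 reactions counted for this class the median correction is -0.7 kcal/mol, four in five from -1.0 kcal/mol to -0.5 kcal/mol.

Taking 0.7 kcal/mol off the electronic barrier of each of these reactions gave the one with zero-point energy to within 0.3 kcal/mol in at least four cases in five: the margin to keep.

Here: 14.2 kcal/mol with the median correction, 13.8 kcal/mol by the calculation: 0.4 kcal/mol apart, outside the margin. With the geometries unchanged, a better level, ωB97M-V/def2-TZVP, gives this step an electronic barrier of 26.9 kcal/mol.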